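The ethyl member: `CC/[CH:9]=[CH:6]/[CH2:3][CH2:8]/[CH:7]=[CH:5]/C>>CC[C@H:9]([C@@H:5](C)[CH:7]=[CH2:8])[CH:6]=[CH2:3]`

The carbamoyl member: `C/[CH:5]=[CH:7]/[CH2:8][CH2:3]/[CH:6]=[CH:9]/C(N)=O>>C[C@@H:5]([CH:7]=[CH2:8])[C@@H:9](C(N)=O)[CH:6]=[CH2:3]`

One class holds both reactions shown: taken from left to right as drawn, either one is a Cope rearrangement.

One group is swapped: the ethyl member has an ethyl group on C9, and the carbamoyl member has a carbamoyl group there. On the left-hand side, each member is one open chain with two double bonds, C6-C9 and C5-C7. The methylene carbons C3 and C8 link them through C3-C8, and C5 carries a methyl group. On the right-hand side, each member is a chain in which C5 and C9 are neighbours, with C6 attached to C9 and C7 attached to C5. C3 and C8 are now the two methylene ends.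

The bond changes are the same in both members. C5-C9 is the new bond. C3-C8 is lost. C3-C6 rises to a double bond, and so does C7-C8. C5-C7 drops to a single bond, and so does C6-C9.

The swapped group sits directly on an atom whose bonds change, on both sides. On the left, C9 is one end of the C6-C9 double bond; on the right, it is one end of the new C5-C9 bond.

Either member's reaction energy is a difference between the reactant and the product, each at its lowest located minimum: right-hand side less left-hand side; in the solvent model no structure is relaxed again: reactants and products stand as optimised in the gas phase; the reaction energies compared are electronic ones, from the single level B3LYP-D3(BJ)/def2-SVP; a difference of 1.0 kcal/mol or less is too close to call; above that, the lower reaction energy is the more negative or less positive one.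

Taken in the gas phase, the reaction energy is 4.1 kcal/mol in the ethyl member's case and 4.8 kcal/mol in the carbamoyl member's: too close to call, the difference being 0.7 kcal/mol.

The ethyl member's reaction energy in a conductor-like polarizable continuum model of toluene amounts to 4.1 kcal/mol, the carbamoyl member's to 5.8 kcal/mol: a difference of 1.7 kcal/mol, and the ethyl member lies lower.

On paper, the carbamoyl member's reaction forwards and the ethyl member's backwards add up to an exchange, whose energy is the carbamoyl member's reaction energy less the ethyl member's.

On going from the gas phase to the conductor-like model of toluene the reaction energy of the ethyl member shifts by 0.0 kcal/mol, the one of the carbamoyl member by +1.0 kcal/mol; that takes the difference from +0.7 kcal/mol to +1.7 kcal/mol: a change of 1.0 kcal/mol.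

From 172 reactions of this class 218 pairs were formed and counted: the median sizes are 0.1 kcal/mol for the shift of a reaction energy and 0.2 kcal/mol for the change of a difference; in eight pairs out of ten the change stays at 0.4 kcal/mol or less; 157 pairs can be ranked in the gas phase, and in the conductor-like model of toluene the ranking is unchanged in 153, reversed in none and lost, as too close, in 4; the pairs counted for the class include this pair.

Looking ahead to the next pair of this class, the difference in the conductor-like model of toluene can be put equal to the one in the gas phase, a rule that is off by 0.4 kcal/mol or less eight times out of ten; in 153 of the 157 ranked pairs the lower member stays the same; here the difference is no steadier than a single reaction energy, whose median shift is 0.1 kcal/mol against 0.2 kcal/mol; the accuracy of the continuum model is not what these counts test.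

Held against that rule, this pair's difference changes by 1.0 kcal/mol, outside the rule's 0.4 kcal/mol; in the gas phase no lower member can be named, while in the conductor-like model of toluene the ethyl member lies lower.

How often such an estimate holds was counted on some computed cases of the class; for further cases it may hold less often.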